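`C=C[C:5]#[N+:4][O-:2].CO/[CH:3]=[CH:6]/[N+](=O)[O-]`

Let us draw the ring in which the bonds change: O2, N4, C5, C6 and C3, five reacting atoms closing on one another at the saddle point. Three of them come from `C=C[C:5]#[N+:4][O-:2]`, where a vinyl group hangs on C5, C5 is triply bonded to N4, and N4 carries the formal positive charge next to the negative O2. The other two come from `CO/[CH:3]=[CH:6]/[N+](=O)[O-]`, an alkene with a methoxy group on C3 and a nitro group on C6. We join the ends. C5-C6 forms and O2-C3 forms, and that gives us `C=C[C:5]1=[N:4][O:2][C@@H:3](OC)[C@@H:6]1[N+](=O)[O-]`. In the drawing C5-N4 drops to a double bond and C6-C3 drops to a single bond. The product ring keeps the vinyl group on C5, the nitro group on C6 and the methoxy group on C3.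

Now we want a height for this step, and here we have to be careful about what we are quoting. The saddle point and the minima on both sides were optimised at B3LYP-D3(BJ)/def2-SVP, and every other level we write down is a single point on those structures. Our convention on this board: unless something else is named, an energy here is an electronic energy at B3LYP-D3(BJ)/def2-SVP in the gas phase, and a barrier is counted from the separated molecules.

How much does the height depend on the level we choose? Which way does each change of level take it, and by how much? We take the levels by their names, starting with the one nearest in name to the geometry's own: going from B3LYP-D3(BJ)/def2-SVP to B3LYP-D3(BJ)/def2-TZVP//B3LYP-D3(BJ)/def2-SVP, in electronic energy in the gas phase, raises the barrier, counted from the separated molecules, by 3.6 kcal/mol. For the next name on our board, going from B3LYP-D3(BJ)/def2-SVP to PBE0-D3(BJ)/def2-SVP//B3LYP-D3(BJ)/def2-SVP, in electronic energy in the gas phase, moves the barrier, counted from the separated molecules, by 0.5 kcal/mol, which counts as about the same. Then come two levels that share the opening part of their name. For one of them, going from B3LYP-D3(BJ)/def2-SVP to M06-2X/6-31G(d)//B3LYP-D3(BJ)/def2-SVP, in electronic energy in the gas phase, raises the barrier, counted from the separated molecules, by 3.7 kcal/mol. For its partner, going from B3LYP-D3(BJ)/def2-SVP to M06-2X/6-311+G(d,p)//B3LYP-D3(BJ)/def2-SVP, in electronic energy in the gas phase, raises the barrier, counted from the separated molecules, by 5.2 kcal/mol. One level remains on our list, and going from B3LYP-D3(BJ)/def2-SVP to ωB97X-D/def2-TZVP//B3LYP-D3(BJ)/def2-SVP, in electronic energy in the gas phase, raises the barrier, counted from the separated molecules, by 7.7 kcal/mol.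

Those are the shifts. What are the heights themselves? For this cycloaddition, the barrier in electronic energy above the separated molecules in the gas phase, always with the saddle point and the minima on both sides as optimised at B3LYP-D3(BJ)/def2-SVP, comes to 7.0 kcal/mol at B3LYP-D3(BJ)/def2-SVP, 10.6 kcal/mol at B3LYP-D3(BJ)/def2-TZVP, 12.2 kcal/mol at M06-2X/6-311+G(d,p), 10.6 kcal/mol at M06-2X/6-31G(d), 7.5 kcal/mol at PBE0-D3(BJ)/def2-SVP and 14.7 kcal/mol at ωB97X-D/def2-TZVP.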